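Student: If a paper quotes a barrier for this cycloaddition, how far does the number depend on the level at which it was obtained?

Tutor: Let us read the structures before any number. The whole step is `C[C:5](C)=[CH:4]N.N=[C:6]=[O:8]>>[H]/N=[C:6]1/[O:8][CH:4](N)[C:5]1(C)C`. In `C[C:5](C)=[CH:4]N` the atom C5 carries two methyl groups and is drawn with a double bond to C4, which bears one hydrogen and an amino group. In `N=[C:6]=[O:8]` the carbon C6 stands between an imine nitrogen and O8, with a double bond drawn to each. The product `[H]/N=[C:6]1/[O:8][CH:4](N)[C:5]1(C)C` contains a ring of four atoms, with the nitrogen of the second molecule left outside it as an imine on C6.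

Two bonds form: C5-C6 forms, and C4-O8 forms. C5-C4 drops to a single bond, and C6-O8 drops to a single bond as well. At the saddle point the reacting atoms form a ring of four atoms.

The saddle point and the minima on both sides were optimised at B3LYP-D3(BJ)/def2-SVP, and every other level is a single point on those structures. What is open, then? How high is the barrier at the geometry's own level, what does each of the other levels make of it, and which way does each differ?

A word on the convention comes ahead of the energies: barriers are counted from the separated molecules; unless something else is named they are given in electronic energy, in the gas phase, at B3LYP-D3(BJ)/def2-SVP. With that settled, the barriers can be set side by side: keeping the structures of the saddle point and of the minima on both sides as B3LYP-D3(BJ)/def2-SVP gave them, the barrier in electronic energy above the separated molecules in the gas phase is 27.5 kcal/mol at B3LYP-D3(BJ)/def2-SVP, 33.7 kcal/mol at B3LYP/def2-SVP, 30.5 kcal/mol at M06-2X/def2-TZVP and 28.8 kcal/mol at ωB97M-V/def2-TZVP.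

Now the shifts against the geometry's own level, in the same order of levels. We begin with the level that has the same basis set: going from B3LYP-D3(BJ)/def2-SVP to B3LYP/def2-SVP//B3LYP-D3(BJ)/def2-SVP, in electronic energy in the gas phase, raises the barrier, counted from the separated molecules, by 6.2 kcal/mol. Next, going from B3LYP-D3(BJ)/def2-SVP to M06-2X/def2-TZVP//B3LYP-D3(BJ)/def2-SVP, in electronic energy in the gas phase, raises the barrier, counted from the separated molecules, by 3.0 kcal/mol. For the remaining level, going from B3LYP-D3(BJ)/def2-SVP to ωB97M-V/def2-TZVP//B3LYP-D3(BJ)/def2-SVP, in electronic energy in the gas phase, raises the barrier, counted from the separated molecules, by 1.3 kcal/mol.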